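Which groups sit on or next to the reacting atoms of `C[C:5]1=[CH:8][CH2:10][CH:7]=[C:2](c2ccc([N+](=O)[O-])cc2)[CH2:1]1>>C[c:5]1[cH:8][cH:10][cH:7][c:2](-c2ccc([N+](=O)[O-])cc2)[cH:1]1.[H][H]`?

As drawn, from left to right, this step is a loss of dihydrogen from a cyclohexa-1,4-diene to an arene.

The reacting hydrogens are H10 on C10 and H1 on C1. Both carbons are methylene groups of the six-membered ring of the diene `C[C:5]1=[CH:8][CH2:10][CH:7]=[C:2](c2ccc([N+](=O)[O-])cc2)[CH2:1]1`, and each bears one further hydrogen. C10 is bonded to C7 and C8, two ring carbons with one hydrogen each. C1 is bonded to C2 and C5, two ring carbons with a substituent each: C5 bears a methyl group, and C2 bears a phenyl ring whose nitro group stands para to the bond to C2.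

Where do the double bonds of the diene stand? C8-C5 and C2-C7 are drawn double. Each runs between the two methylene groups, one on either side of the ring, and two ring atoms separate C10 from C1 on each side.

Which bonds are gone on the product side? H10-C10 breaks, and C1-H1 breaks. Each of these two carbons keeps its further hydrogen.

Which bond is new? H10-H1 forms, and it joins the two reacting hydrogens in the dihydrogen molecule `[H][H]`.

What is the other molecule on the product side? It is the arene `C[c:5]1[cH:8][cH:10][cH:7][c:2](-c2ccc([N+](=O)[O-])cc2)[cH:1]1`, a benzene ring that bears the methyl group on C5 and the nitro-substituted phenyl ring on C2, with C1 as the ring carbon between those two positions. The ring bonds C10-C8, C10-C7, C5-C1 and C1-C2, drawn single in the diene, gain double-bond character in the arene.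

The two levels differ in how the energy is computed, not in the structures: the geometries are those of B3LYP-D3(BJ)/def2-SVP; each reaction energy is taken between the separate, relaxed molecules of the two sides; the energies are electronic, in the gas phase.

From B3LYP/def2-SVP to B3LYP-D3(BJ)/def2-SVP this step's reaction energy goes from -1.5 kcal/mol to -0.1 kcal/mol: a shift of +1.4 kcal/mol.

For this class (117 counted steps), the same change of level shifts the reaction energy by +1.3 kcal/mol in the median, by +1.2 kcal/mol to +1.9 kcal/mol in eight of ten; this step, one of those counted, lies inside that span.

For a further step of this class, its reaction energy at B3LYP/def2-SVP plus 1.3 kcal/mol stands for the one at B3LYP-D3(BJ)/def2-SVP; 0.6 kcal/mol is the margin (how far that span reaches from its median); the margin is on the shift between the two levels alone, not on how accurate either level is.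

On this step: -1.5 kcal/mol plus 1.3 kcal/mol gives -0.2 kcal/mol, where B3LYP-D3(BJ)/def2-SVP gives -0.1 kcal/mol; the two values lie 0.1 kcal/mol apart, inside the margin.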